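Student: Looking at `Cc1ccc(-[n:6]2[n:5][n:9][c:3](-c3ccccc3)[n:4]2)cc1>>Cc1ccc([N-:6][N+:4]#[C:3]c2ccccc2)cc1.[N:5]#[N:9]`, which bonds have to be made and which have to be broken?

Tutor: C3-N9 and N6-N5 are the two bonds that break, and the product side holds no bond between two atoms that were unbonded in the reactant. As drawn, from left to right, this step is a loss of dinitrogen from a 2-substituted tetrazole to a nitrile imine.

Let us take the left side of the arrow slowly. It is one neutral molecule, built on a five-membered ring of four nitrogens and one carbon. Starting at the nitrogen that carries the tolyl group, the ring atoms run N6, N5, N9, C3, N4 and back to N6. The tolyl group on N6 is a benzene ring with a methyl group para to that nitrogen. C3 carries an unsubstituted phenyl group. N5 and N9 are neighbours in the ring, and neither carries a substituent.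

Now the right side, which holds two molecules. One is dinitrogen, made of N5 and N9, and N5-N9 is drawn there as a triple bond. The other is the nitrile imine, an open chain in which C3, N4 and N6 stand in that order, with the phenyl group at one end and the tolyl group at the other. C3-N4 is drawn in this chain as a triple bond. N4 bears a formal positive charge and N6 a formal negative charge, and these two charges cancel across the molecule.

The energies are electronic, in the gas phase; reaction energies are differences between the separate, relaxed molecules of the two sides; one set of geometries, optimised at B3LYP-D3(BJ)/def2-SVP, serves both levels. At B3LYP-D3(BJ)/def2-SVP this step's reaction energy is 22.2 kcal/mol; at B3LYP-D3(BJ)/def2-TZVP it is 15.1 kcal/mol, a shift of -7.1 kcal/mol. Among the 274 steps counted for this class, the same change of level shifts the reaction energy by -7.1 kcal/mol in the median, by -7.6 kcal/mol to -6.4 kcal/mol in eight of ten; among those counted, this step lies inside that span. On a further step of the class, the estimate of the reaction energy at B3LYP-D3(BJ)/def2-TZVP is the value at B3LYP-D3(BJ)/def2-SVP less 7.1 kcal/mol, allowing 0.7 kcal/mol, that span's farthest reach from its median; that margin is on the change of level alone. Worked on this step, 22.2 kcal/mol less 7.1 kcal/mol makes 15.1 kcal/mol: the value at B3LYP-D3(BJ)/def2-TZVP, to the tenth.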